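`[RhH2+:6]<-1<-2(<-[CH:1](=[CH2:3]2)C[C@H](O)C[C@@H]2[C@]3(CCCC(C)([C@@H]3CC=C2C)C)C)(<-[OH]C)<-[P:4](C(C)C)(CC[P:2]1(C(C)C)C(C)C)C(C)C>>[RhH+:6]<-1(<-[P:4](C(C)C)(C(C)C)CC[P:2]1(C(C)C)C(C)C)([C@@H:1](C[C@H](O)C[C@@H]1[C@@]2([C@H](C(C)(C)CCC2)CC=C1C)C)[CH3:3])<-[OH]C` The walk begins at the ring carbon with two methyl groups, in the first of two fused six-membered rings. The second ring holds a ring alkene with a methyl group, and from this ring a chain of carbons passes a carbon with a hydroxyl group and ends in the terminal alkene C1-C3, which sits side-on on Rh6. The ligands of Rh6 at the start include bis(diisopropylphosphino)ethane and methanol. Each of P2 and P4 carries two isopropyl groups, and Rh6 also holds H6 and a second hydride. The step is an insertion of an alkene into one rhodium-hydrogen bond of a cationic dihydride. The whole holds one positive charge overall, and no counterion was included. A neural network potential named OrbMol v2 produced both geometries and energies.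

The forecaster was given a note on the starting form, the drawing and the kind of step, and no number. It took the cationic metal for electron-poor despite its phosphorus donors, with an activated hydride and a polarised alkene, and it judged the migration of H6 onto C3 easy, as the alkene already lay in line with the metal-hydrogen bond. It then weighed the secondary alkyl left on C1, whose large chain had to sit beside the isopropyl groups on P2 and P4, and it added a little to the barrier for that crowding. Part of this cost it took back, reasoning that the six-coordinate centre relaxed toward a five-coordinate one, that the methanol adapted readily and that a growing agostic contact helped the saddle point. It settled on a modest barrier and a fairly early to intermediate saddle point, with H6 still firmly on Rh6 as it bent toward C3 and the metal-hydrogen bond stretched only slightly.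

In the calculated end structure C1 is a secondary alkyl carbon on Rh6, and C3 has become a methyl group. The alkene starts lined up with the bond from Rh6 to H6, so no turn is in the barrier. One arrangement of the ligands was computed. C3-H6 forms while Rh6-H6 and Rh6-C3 turn into an agostic contact. It is not drawn, but at the end H6 and C3 are still held by Rh6, an agostic contact. C3-H6 is 1.18 Å at the end. The saddle-point length of C3-H6 is left out, as the method fixes it less well. Rh6-H6 stands at 1.63 Å in the transition state, against 1.58 Å at the start and 1.86 Å at the end. On Rh6-H6 at the transition state the forecaster gave 1.65 Å, which is 0.02 Å too long. Rh6-C3 moves from 2.29 Å at the start to 2.25 Å at the transition state and to 2.33 Å at the end. C1-C3 is 1.42 Å at the transition state, against 1.37 Å at the start and 1.49 Å at the end. Rh6-C1 is 2.15 Å at the saddle point and 2.06 Å at the end. The angle C1-Rh6-H6 runs from about 105° through about 80° at the saddle to 69°. At the transition state Rh6-P2 measures 2.35 Å; it is 2.41 Å at the start and 2.26 Å at the end, and at the start Rh6-P4 is 2.28 Å, at the transition state 2.34 Å, at the end 2.39 Å.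

OrbMol v2 was fitted to ωB97M-V/def2-TZVPD, and a small network trained at this level on like steps corrected the electronic energies. Electronic energies contain no zero-point energy, and a hydrogen moves in this step. Gas-phase electronic energy is meant, measured from the starting minimum. The path passes through a saddle point 5.0 kcal/mol above the start. The path began from one starting conformer. End minus start comes to -0.2 kcal/mol, and the two count as level. The guess of 8.0 kcal/mol for the barrier proved 3.0 kcal/mol too high.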